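`C/[N:2]=[N+:4](\C)[N-:3]C(=O)C(F)(F)F.CO[C:6](C)=[CH2:1]>>CO[C@@:6]1(C)[N:3](C(=O)C(F)(F)F)[N:4](C)[N:2](C)[CH2:1]1`

`CC(=O)[N-:3]/[N+:4](C)=[N:2]/C.CO[C:6](C)=[CH2:1]>>CO[C@:6]1(C)[N:3](C(C)=O)[N:4](C)[N:2](C)[CH2:1]1`

The two reactions shown share their class: either one, taken from left to right as drawn, is a 1,3-dipolar cycloaddition of an azimine to an alkene.

The trifluoroacetyl member and the acetyl member start from the same alkene and the same chain of three nitrogens. In the alkene, C6 carries a methoxy group and a methyl group, and C1 is the methylene end of the double bond. On the left-hand side of each reaction stand two molecules: that alkene and the azimine. The azimine is the chain N2, N4, N3. N2 carries a methyl group and is double-bonded to N4. N4 carries a methyl group and the formal positive charge. N3 carries the formal negative charge and the group that differs.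

On the right-hand side of each reaction stands one molecule, a five-membered ring of C1, C6, N3, N4 and N2, with no formal charges. The right-hand side has two bonds that the left-hand side lacks: N2-C1 forms and N3-C6 forms. N2-N4 drops to a single bond, and C1-C6 drops to a single bond.

The one group that is changed is the group on N3: a trifluoroacetyl group in the trifluoroacetyl member, an acetyl group in the acetyl member. Its carbonyl carbon is bonded directly to N3 on both sides, which puts the group on an atom that gains a new bond. The two groups differ at the carbon attached to the carbonyl, which bears three fluorines in the one and three hydrogens in the other.

Which member has the lower, that is the more negative, reaction energy is said only for differences above 1.0 kcal/mol; the reaction energies compared are electronic ones, from the single level B3LYP-D3(BJ)/def2-SVP; the four numbers rest on the structures optimised in the gas phase; right-hand side less left-hand side, taken between the separate, relaxed molecules of the two sides: that is either member's reaction energy.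

The trifluoroacetyl member's reaction energy in the gas phase amounts to -43.1 kcal/mol, the acetyl member's to -43.9 kcal/mol: too close to call, the difference being 0.8 kcal/mol.

For the reaction energy in a conductor-like polarizable continuum model of toluene the calculation returns -38.6 kcal/mol for the trifluoroacetyl member and -40.2 kcal/mol for the acetyl member: a difference of 1.6 kcal/mol, and the acetyl member lies lower.

Run the acetyl member's reaction forwards and the trifluoroacetyl member's backwards, on paper: the energy of that exchange is the acetyl member's reaction energy less the trifluoroacetyl member's.

Between the gas phase and the conductor-like model of toluene the shifts in reaction energy are +4.5 kcal/mol for the trifluoroacetyl member, +3.7 kcal/mol for the acetyl member; the difference reads -0.8 kcal/mol in the gas phase and -1.6 kcal/mol in the conductor-like model of toluene and so changes by 0.8 kcal/mol.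

In this class, where 300 pairs of 222 reactions are counted, this change of medium shifts a reaction energy by 3.3 kcal/mol and the difference within a pair by 0.5 kcal/mol, median sizes; in eight pairs out of ten the difference changes by at most 0.9 kcal/mol; a lower member can be named in the gas phase in 235 pairs: in the conductor-like model of toluene the same member is lower in 218, the other in none, and the call is too close in 17; this pair is one of the pairs counted for the class.

In the case of one more pair from this class, take the difference as it stands in the gas phase and use that value in the conductor-like model of toluene: eight pairs out of ten stay within 0.9 kcal/mol; in 218 of the 235 ranked pairs the lower member stays the same; for a single reaction energy the median shift is 3.3 kcal/mol: at least twice a difference's 0.5 kcal/mol; what is measured is the change of medium, not the error of the continuum model.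

This pair: a change of 0.8 kcal/mol in the difference, within the 0.9 kcal/mol that covers eight pairs in ten; in the gas phase no lower member can be named, while in the conductor-like model of toluene the acetyl member lies lower.

How often such an estimate holds was counted on some computed cases of the class; for further cases it may hold less often.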